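Can you take me through these two reactions, from what the drawings show to what the calculation finds?

Gladly, and we begin with the drawings, the first reaction and then the second: `CC(C[CH:11]=[CH2:10])[N:14](O)[OH:1]>>CC1C[CH2:11][CH2:10][N+:14]1(O)[O-:1]` and `C/[CH:9]=[CH:6]\[C:12](=[O:5])[NH:4]O>>C[CH:9]([CH:6]=[C:12]=[O:5])[NH:4]O`.

Put a name to every labelled atom before anything else. The starting molecule of the first reaction is an open carbon chain with a terminal double bond and a nitrogen bearing two hydroxyl groups. That nitrogen is N14, and it is attached to the branching carbon of the chain, the carbon that also carries a methyl group. One of its two oxygens is labelled: O1, whose hydroxyl hydrogen is H1. The other hydroxyl group has no label. At the opposite end of the chain sit the two alkene carbons. C10 is the terminal methylene carbon, and C11 is the inner alkene carbon, linked through a methylene group to the branching carbon.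

The starting molecule of the second reaction is an open chain of four carbons ending in an amide group whose nitrogen carries a hydroxyl group. C12 is the carbonyl carbon and O5 is its oxygen. N4 is the amide nitrogen, bonded to C12, to its own hydrogen and to the unlabelled hydroxyl group. C6 and C9 are the two alkene carbons: C6 is attached to C12, and C9 carries the methyl group.

Now to what changes in the first reaction. N14-C10 forms, and C11-C10 drops to a single bond. O1-H1 breaks and C11-H1 forms, so the hydroxyl hydrogen from O1 ends up on the inner alkene carbon. The product contains a five-membered ring. Walk round it from the nitrogen: you pass the branching carbon with its methyl group, then the methylene group, then C11 and C10, and so return to N14. That nitrogen now has four bonds, two to carbon and two to oxygen, and it is drawn with a plus charge, while O1 is drawn with a minus charge. The unlabelled hydroxyl group stays on N14.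

Turn to the second reaction. N4-C12 breaks and N4-C9 forms, so the nitrogen, with its hydrogen and its hydroxyl group, moves from the carbonyl carbon to the alkene carbon that bears the methyl group. C6-C9 drops to a single bond, and C12-C6 rises to a double bond. The link between C12 and O5 is drawn double on both sides of the reaction. At the end, two double bonds meet at C12, one to C6 and one to O5, and C9 is a saturated carbon carrying the methyl group and the nitrogen. The product is an open chain with no formal charges drawn.

Look also at where the hydrogens sit. In the first reaction they lie on the carbons of the chain and on the two oxygens. In the second reaction they lie on the carbons, on N4 and on the hydroxyl oxygen, and each one ends on the atom where it began.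

Side by side, the two drawings have some features in common. Each starting molecule has a carbon-carbon double bond, a methyl group and a nitrogen bearing a hydroxyl group, and in each the nitrogen ends up bonded to a former alkene carbon of its own chain. They part in much else. The first reaction closes a ring and creates formal charges, and its nitrogen keeps every bond it started with. The second reaction opens no ring and closes none, and its nitrogen gives up the bond to a carbonyl carbon, a group that the first starting molecule lacks.

On the pairing of these two open chains, in the first reaction a hydrogen is among the atoms whose bonds form or break, in the second reaction none is; both start from one molecule and end as one; the two are paired because their electronic barriers lie within 5.0 kcal/mol, their heavy atoms within three, they share no molecule and are not of one class.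

Each barrier is counted from the minimum at the reactant end of the path; all stand at ωB97M-V/def2-TZVP on geometries from B3LYP-D3(BJ)/def2-SVP in the gas phase. A frequency calculation at B3LYP-D3(BJ)/def2-SVP gives the zero-point and thermal terms; the temperature is 298.15 K.

From electronic energy to free energy, the first reaction's barrier in kcal/mol reads 50.6 (electronic energy), 47.9 (zero-point energy added), 47.0 (enthalpy), 49.2 (free energy, harmonic, 1 atm), 48.9 (free energy, low modes after Grimme, 1 M).

The second reaction's barrier in kcal/mol: electronic energy 51.1; with zero-point energy 49.9; enthalpy 49.4; free energy (harmonic, 1 atm) 50.8; free energy (low modes after Grimme, 1 M) 50.6.

A move of the standard state from 1 atm to 1 M changes neither free-energy barrier: one species goes in and one saddle point comes out in each reaction. What is left of the last step once the standard state is set aside, -0.3 in the first reaction and -0.2 kcal/mol in the second, is the low modes' treatment after Grimme.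

The two barriers, within 1.0 kcal/mol of each other in electronic energy, lie 1.7 kcal/mol apart in free energy (low modes after Grimme, 1 M), the second reaction's the higher. Zero-point energy changes the first reaction's barrier less the second's by -1.5, the step to enthalpy by -0.4, the step to free energy by +0.8 and the last step by -0.1 kcal/mol: -1.2 kcal/mol in all, from -0.5 kcal/mol in electronic energy to -1.7 kcal/mol in free energy (low modes after Grimme, 1 M); a plus raises the first reaction's barrier against the second's. No other step moves the gap as far as zero-point energy does; among pairs of this kind (a hydrogen at the changing bonds in one reaction alone; both from one molecule to one) chosen as this one is, computed alike, in which one step leads at all, it is that step in 74 of every 100; the parts of zero-point energy and of the step to free energy have opposite signs. With zero-point energy the first reaction's barrier changes by -2.7 and the second reaction's by -1.2 kcal/mol: the lower step is the first reaction's.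

O1-H1, the bond that breaks at the nitrogen end of the chain, sits in the hydroxyl group on N14.

The drawings show eleven bonds to hydrogen at the start of the first reaction and seven at the start of the second. Above 2,500 cm-1 the first reaction has eleven modes in the reactant and ten at the saddle point, the second seven and seven; in both the first count equals the number of bonds to hydrogen atoms; in the first reaction one bond to hydrogen breaks, O1-H1, and one such mode is missing at the saddle point; in the second reaction none breaks and none is missing. Of the two zero-point steps the modes above 2,500 cm-1 give -5.3 in the first reaction and -0.2 kcal/mol in the second, the lower in the first reaction; all other modes together give +2.6 in the first and -1.0 kcal/mol in the second. The zero-point step is the lower where a hydrogen is among the atoms whose bonds form or break, as in 79 of 100 pairs of this kind; here every pair of the kind is counted, whichever step leads, and only the two zero-point steps are compared. The modes above 2,500 cm-1 are the stretches of the bonds to hydrogen; in the first reaction the hydrogen whose bond breaks has no such stretch at the saddle point, and that stretch's zero-point energy comes off the barrier; of the gap of 5.1 kcal/mol that the modes above 2,500 cm-1 put between the two zero-point steps, all other modes together close 3.6 kcal/mol again.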